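`COCc1ccccc1-[n:3]1[n:4][n:2][c:8](C)[n:1]1`

Two ring bonds have to break, C8-N2 and N3-N4, and no bond between new partners forms: C8-N1 ends as the carbon-nitrogen triple bond of the product, and N4-N2 ends as the triple bond of dinitrogen. The whole step, with its labelled atoms, is `COCc1ccccc1-[n:3]1[n:4][n:2][c:8](C)[n:1]1>>COCc1ccccc1[N-:3][N+:1]#[C:8]C.[N:4]#[N:2]`. The reactant, `COCc1ccccc1-[n:3]1[n:4][n:2][c:8](C)[n:1]1`, is a tetrazole: a five-membered ring of four nitrogen atoms and one carbon atom. Going round the ring, N3 is bonded to N4, N4 to N2, N2 to C8, C8 to N1, and N1 back to N3. Two of the five ring atoms carry substituents. N3 bears a benzene ring and C8 bears a methyl group, while N4, N2 and N1 carry none. N1 is the one ring atom that stands between the two substituted atoms, and N4 and N2 form the other link between them. The benzene ring has a second substituent, a methoxymethyl group, on the carbon next to the one bonded to N3. This group is a methylene unit joined to the benzene ring and, through an oxygen atom, to a methyl group. One molecule gives two. N4 and N2 leave the ring as dinitrogen, `N#N`. The other three ring atoms stay joined as an open chain in the nitrile imine `COCc1ccccc1[N-:3][N+:1]#[C:8]C`. In this chain, N1 is the central atom and carries a formal positive charge. N3 is one end and carries a formal negative charge, and C8 is the other end. The benzene ring stays on N3, with the methoxymethyl group in its place beside that bond, and the methyl group stays on C8.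

39 reactions that we have computed ourselves make up a card of this reaction's class: each, as drawn, a loss of dinitrogen from a 2,5-disubstituted tetrazole to a nitrile imine, each with a path that joins its two ends; all of them have an acceptor group, an alkyl group or a substituted alkyl group as their varied group; of this reaction the same holds, and the card was counted without it. A barrier counts from the minimum at the reactant end of the path; all energies are electronic, at ωB97M-V/def2-TZVP//B3LYP-D3(BJ)/def2-SVP in the gas phase. Eight of ten barriers of the card lie between 45.7 kcal/mol and 52.9 kcal/mol; the median, 51.5 kcal/mol, is the estimate for this reaction. As an estimate for a member left out, the median of the others has a mean absolute error of 2.3 kcal/mol; for 79% of the members it lies within two kcal/mol. This reaction's calculated barrier is 45.2 kcal/mol. This barrier lies under the lower end of the span in which eight of ten of the card's barriers lie. The estimate came out 6.3 kcal/mol too high, a miss larger than the card's mean error of 2.3 kcal/mol. At the saddle point, for C8-N2 eight of ten of the card's reactions have 1.78 Å to 1.83 Å; their median, the estimate, is 1.81 Å, and the calculation gives 1.76 Å, 0.05 Å from it; for N3-N4 eight of ten of the card's reactions have 2.13 Å to 2.26 Å; their median, the estimate, is 2.16 Å, and the calculation gives 2.21 Å, 0.05 Å from it. Judged by how far the bond changes have come, the transition state is late.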